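Which bonds have to be made and which broken, and what in the drawing shows it? The step reads `CS/[CH:1]=[CH:7]/[CH:9]=[CH2:8].O=C1NC(=O)[CH:5]=[CH:6]1>>CS[C@@H:1]1[CH:7]=[CH:9][CH2:8][C@@H:6]2C(=O)NC(=O)[C@H:5]12`. C8-C6 forms and C1-C5 forms, so a ring of six atoms closes through C1, C7, C9, C8, C6 and C5. C9-C7 rises to a double bond. C8-C9 drops to a single bond, C7-C1 drops to a single bond, and C6-C5 drops to a single bond. The sulfur with its methyl group stays on C1. The step drawn here, read from left to right, is a Diels-Alder reaction. The transition state is endo.

A sceptic stops here and asks what "the barrier" of this step is meant to be. How high is it, in which kind of energy, and counted from where? Several correct numbers can belong to one saddle point. The convention has to be fixed before any of them is believed: the setting, unless another is named: electronic energy, ωB97M-V/def2-TZVP//B3LYP-D3(BJ)/def2-SVP, the gas phase, with a barrier measured from the separated molecules. In that setting the calculation finds a 9.6 kcal/mol barrier at ωB97M-V/def2-TZVP//B3LYP-D3(BJ)/def2-SVP in the gas phase, in electronic energy, above the separated molecules.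

That is the bare electronic energy. What happens once the zero-point energy enters? Including it brings an 11.8 kcal/mol barrier at ωB97M-V/def2-TZVP//B3LYP-D3(BJ)/def2-SVP in the gas phase, in electronic energy with zero-point energy, above the separated molecules. Next in line stands a 10.7 kcal/mol barrier at ωB97M-V/def2-TZVP//B3LYP-D3(BJ)/def2-SVP in the gas phase, in enthalpy, above the separated molecules. The free energy of activation is the free-energy difference between the transition state and its starting point at a stated temperature and standard state. For that quantity the computed value is a 26.2 kcal/mol barrier at ωB97M-V/def2-TZVP//B3LYP-D3(BJ)/def2-SVP in the gas phase, in free energy (harmonic, 1 atm), above the separated molecules. What is the effect of the low modes? Treated after Grimme, they leave a 26.1 kcal/mol barrier at ωB97M-V/def2-TZVP//B3LYP-D3(BJ)/def2-SVP in the gas phase, in free energy (low modes after Grimme, 1 atm), above the separated molecules. And the standard state? The other choice brings a 24.2 kcal/mol barrier at ωB97M-V/def2-TZVP//B3LYP-D3(BJ)/def2-SVP in the gas phase, in free energy (low modes after Grimme, 1 M), above the separated molecules.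

Each of those counts from the separated molecules. Is that the right zero, given that the two partners also meet in a complex? Counted from that complex, the calculation reports a 15.6 kcal/mol barrier at ωB97M-V/def2-TZVP//B3LYP-D3(BJ)/def2-SVP in the gas phase, in electronic energy, above the complex of the two partners. The free-energy count from the same complex comes to a 17.9 kcal/mol barrier at ωB97M-V/def2-TZVP//B3LYP-D3(BJ)/def2-SVP in the gas phase, in free energy (low modes after Grimme, 1 atm), above the complex of the two partners. How far apart do the two zeros lie? Counted from the complex of the two partners the barrier in electronic energy at B3LYP-D3(BJ)/def2-SVP in the gas phase is 9.7 kcal/mol higher than counted from the separated molecules. Keep basis-set superposition in mind: with a double-zeta basis, partners that sit close use each other's basis functions, so the complex and the saddle point both come out a few kcal/mol too low relative to the separated molecules.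

Where does the step lead? The path ends with a -33.4 kcal/mol reaction energy at B3LYP-D3(BJ)/def2-SVP in the gas phase, in electronic energy, between the minima at the two ends of the path. The step also shows a -37.7 kcal/mol reaction energy at ωB97M-V/def2-TZVP//B3LYP-D3(BJ)/def2-SVP in the gas phase, in electronic energy, between the minima at the two ends of the path.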